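`N#CC[C:9]#[N+:6][S-:7].CC[C:5](C1CC1)=[O:3]`

What does changing the one group on C9 do to the barrier of this ring closure? Take the cyanomethyl member as drawn: `N#CC[C:9]#[N+:6][S-:7].CC[C:5](C1CC1)=[O:3]>>CC[C@@:5]1(C2CC2)[S:7][N:6]=[C:9](CC#N)[O:3]1`. You have two molecules. In `N#CC[C:9]#[N+:6][S-:7]` the chain runs C9, N6, S7, with the formal positive charge on N6 and the formal negative charge on S7. In the ketone `CC[C:5](C1CC1)=[O:3]`, O3 is double-bonded to C5, and C5 carries an ethyl group and a cyclopropyl ring. The second member keeps that ketone and puts a difluoromethyl group in place of the cyanomethyl group: `FC(F)[C:9]#[N+:6][S-:7]`.

Which bonds change? C9-O3 forms and S7-C5 forms, while O3-C5 drops to a single bond. C9-N6 is drawn triple on the left and double on the right. Follow the new ring round: C5, S7, N6, C9, O3, and back to C5.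

Where does the change sit? Directly on C9, an atom that gains a bond. What does it do to the barrier, and what do you find at C9 itself?

Start with the barrier. Barriers are counted from the separated molecules; unless something else is named they are given in electronic energy, in the gas phase, at ωB97M-V/def2-TZVP//B3LYP-D3(BJ)/def2-SVP. Set the two members side by side: from the cyanomethyl member to the difluoromethyl member the barrier in electronic energy above the separated molecules at ωB97M-V/def2-TZVP//B3LYP-D3(BJ)/def2-SVP in the gas phase goes up by 1.7 kcal/mol, from 4.7 kcal/mol to 6.4 kcal/mol.

Now look at each transition state. By bond order is meant the Wiberg bond order in the IAO basis, by charge the IAO charge, at B3LYP-D3(BJ)/def2-SVP. The change stands on C9. The bond to ask about is C9-O3. How far has it come, set against S7-C5? At the transition state of the cyanomethyl member, C9-O3 and S7-C5 are about equally far along. And in the other member? At the transition state of the difluoromethyl member, C9-O3 and S7-C5 are about equally far along. Where on the path do the two stand? The transition state is early in both members. Across the pair, the two members are about the same in the share of its change in bond order that C9-O3 has made, the share of its change in bond order that S7-C5 has made, the charge on S7, the charge on O3 and the charge on C5, all at the transition state.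

Now C9 itself. What charge does it carry? The charge on C9 at the transition state of the difluoromethyl member, 0.18 e, is more negative than that at the transition state of the cyanomethyl member, 0.23 e.

Where does the step end? You can read the two products as `CC[C@]1(C2CC2)OC(CC#N)=NS1` and `CC[C@@]1(C2CC2)OC(C(F)F)=NS1`. For these, the reaction energy in electronic energy between the separate, relaxed molecules of the two sides at ωB97M-V/def2-TZVP//B3LYP-D3(BJ)/def2-SVP in the gas phase for the cyanomethyl member, -42.8 kcal/mol, and that for the difluoromethyl member, -42.6 kcal/mol, are about the same.

How far does the effect hang on the level of theory? Put this beside the pair of barriers you began with: the barrier in electronic energy above the separated molecules at B3LYP-D3(BJ)/def2-SVP in the gas phase for the difluoromethyl member, 3.3 kcal/mol, is higher than that for the cyanomethyl member, 2.0 kcal/mol.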